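Let us start with what is drawn. The first partner is `CC1(C(N)=O)OC1O`, written with labels as `NC(=O)[C:4]1([CH3:1])O[CH:8]1O`. It holds a ring of three atoms: C4, C8 and an oxygen. C4 carries the carboxamide group and the methyl carbon C1, and H1 is one of the methyl hydrogens. C8 carries a hydroxyl group and a hydrogen, and it is bonded to the ring oxygen as well. The second partner is plain ethylene, `[CH2:3]=[CH2:5]`, with the carbons C3 and C5 and nothing else on them.

The product is `[CH2:1]=[C:4](O[CH:8](O)[CH2:5][CH3:3])C(N)=O`. Reading across, C8-C5 forms and C3-H1 forms. C1-H1 breaks and C8-C4 breaks. C4-C1 rises to a double bond, next to the carboxamide group, and C5-C3 drops to a single bond. C8 keeps its two oxygens and picks up an ethyl chain's worth of carbon from the ethylene. The reacting atoms H1, C1, C4, C8, C5 and C3 make up a ring of six atoms at the transition state.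

What would one say from the drawing alone? The forecaster reasoned that opening the small ring would put positive character on C8, where the two oxygens should support it. It reasoned that the matching negative character on C4 would be taken up by the amide carbonyl. The forecaster thought that ethylene would have to bring C5 to C8 to gain anything, and that C3 would receive H1 well only once that carbon-carbon bonding had begun. It therefore expected the carbon-carbon events to come ahead of the hydrogen transfer, in two distinguishable stages over one saddle. The forecaster argued that the saddle should lie late, since the hydrogen transfer would finish at the end. The barrier was expected to be high, because ethylene would offer no activation and a methyl carbon-hydrogen bond would have to be given up.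

Now we walk the path. Two conventions go on the board: what follows is electronic energy at B3LYP-D3(BJ)/def2-SVP in the gas phase wherever nothing else is named, with each barrier counted from the complex of the two partners, and the bond orders are of Wiberg's kind, in the IAO basis.

We stop on the reactant side and look at where H1 sits between C1 and C3, and at the gap between C8 and C5: 27% into the stretch of the path in which the bonds change, the electronic energy at B3LYP-D3(BJ)/def2-SVP in the gas phase stands at 48.7 kcal/mol above the complex of the two partners; C3-H1 is 1.68 Å long (bond order 0.13), C8-C5 is 2.25 Å long (0.15), C1-H1 is 1.13 Å long (0.80), C8-C4 is 1.74 Å long (0.71).

Where is the top? For the climb we get a barrier of 61.3 kcal/mol in electronic energy above the complex of the two partners at B3LYP-D3(BJ)/def2-SVP in the gas phase. On the same geometries the second method yields a barrier of 68.1 kcal/mol in electronic energy above the complex of the two partners at ωB97M-V/def2-TZVP//B3LYP-D3(BJ)/def2-SVP in the gas phase. On the height, then: the blind forecast of 44.0 kcal/mol for the barrier in electronic energy above the complex of the two partners at B3LYP-D3(BJ)/def2-SVP in the gas phase came out 17.3 kcal/mol too low.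

As to the location of that top, the transition state comes at 45% of the stretch of the path in which the bonds change. The blind forecast that the transition state would be late does not hold: judged by how far the bond changes have come, the transition state is central.

Next we look just past the top, again at H1 and at the two bonds on C8: 50% into the stretch of the path in which the bonds change, the electronic energy at B3LYP-D3(BJ)/def2-SVP in the gas phase stands at 60.1 kcal/mol above the complex of the two partners; C3-H1 is 1.24 Å long (bond order 0.62), C8-C5 is 2.15 Å long (0.50), C1-H1 is 1.51 Å long (0.30), C8-C4 is 1.85 Å long (0.38).

How many stages does the path have? The blind forecast that the path would run in two stages does not hold: the path runs in one stage.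

That leaves the sequence of the bonds, where the forecast that C8-C5 would change before C1-H1 along the path has the numbers leaning against it: they put C1-H1 ahead, though not by enough on every measure for a firm call.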